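Look at the step as drawn: `C[C:4]1=[CH:9][CH2:11][C:8](c2ncco2)=[CH:1][CH2:6]1>>C[c:4]1[cH:9][cH:11][c:8](-c2ncco2)[cH:1][cH:6]1.[H][H]`. The step drawn here, read from left to right, is a loss of dihydrogen from a cyclohexa-1,4-diene to an arene.

What sits on or next to the reacting atoms? The reactant holds a six-membered carbon ring with two double bonds, C9-C4 and C1-C8. C4 carries a methyl group. C8 carries an oxazole ring, a five-membered ring with one oxygen and one nitrogen, joined through the carbon that stands between those two atoms. C9 and C1 each carry one hydrogen. C11 and C6 are methylene carbons, and they stand opposite each other across the ring.

Which neighbours do those two carbons have? C11 is bonded to C9 and to C8, the carbon with the oxazole ring. C6 is bonded to C1 and to C4, the carbon with the methyl group.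

Which bonds have to change? One hydrogen goes from each methylene carbon: the C11-H11 bond breaks and the C6-H6 bond breaks. H11-H6 forms as the one new bond, and that dihydrogen is a separate product.

What becomes of the ring? C11-C9, C11-C8, C4-C6 and C6-C1, single as drawn in the reactant, gain double-bond character. C9-C4 and C1-C8, double as drawn in the reactant, pass to ring bonds of the arene. The bond from C8 to the oxazole ring is a single bond on both sides of the arrow.

What is new in the product is the benzene ring, in which C11 and C6 each bear one hydrogen, with the methyl group on C4 opposite the oxazole ring on C8.

Gas phase, electronic energies, barriers from the reactant at its lowest located minimum; the geometries come from B3LYP-D3(BJ)/def2-SVP. -2.3 kcal/mol: by so much this step's barrier moves from B3LYP/def2-SVP, 49.5 kcal/mol, to B3LYP-D3(BJ)/def2-SVP, 47.2 kcal/mol. Over 83 steps of the class, computed alike, that change has a median of -2.3 kcal/mol; its middle eight tenths run from -2.4 kcal/mol to -1.8 kcal/mol: this step lies inside that span. The barrier at B3LYP/def2-SVP with the class's median added came within 0.5 kcal/mol of the barrier at B3LYP-D3(BJ)/def2-SVP in eight of ten or more of these steps: allow for as much on a next step of the class. For this step the sum is 47.2 kcal/mol and the barrier at B3LYP-D3(BJ)/def2-SVP 47.2 kcal/mol: 0.0 kcal/mol apart, within the allowance; with nothing added the two barriers lie 2.3 kcal/mol apart; this step is itself among the 83 steps counted.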